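Look at these two molecules with me: `CC(=O)c1ccc([C:10]2=[C:3](Cl)[C:4](=[O:6])[C:2](=[O:5])[O:1]2)cc1` and `CCO[C:10]1=[C:3](Cl)[C:4](=[O:6])[C:2](=[O:5])[O:1]1`. Each is a five-membered ring with one ring oxygen, a chlorine on a ring carbon and two adjacent carbonyl groups. What differs between them? Only the group on C10: 4-acetylphenyl in one member, ethoxy in the other. Now write out the step, here for the 4-acetylphenyl member: `CC(=O)c1ccc([C:10]2=[C:3](Cl)[C:4](=[O:6])[C:2](=[O:5])[O:1]2)cc1>>CC(=O)c1ccc([C:10]([C:3](Cl)=[C:4]=[O:6])=[O:1])cc1.[C-:2]#[O+:5]`. You can see that O1-C2 breaks, C2-C4 breaks, and C2 leaves with O5 as carbon monoxide.

Where does your change sit? On a reacting atom. C10 is bonded to O1, and O1-C10 rises to a double bond, while C3-C10 drops to a single bond, C3-C4 rises to a double bond and C2-O5 rises to a triple bond.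

What would you make of that from the structures alone? The forecaster reasoned that the ethoxy group would give C10 a second oxygen donor, in a push-pull arrangement that would stabilise the cyclic reactant. The forecaster argued that this conjugation would be broken at the transition state, and that the stabilisation of the product would be only partly developed there. That should raise the ethoxy barrier. The 4-acetylphenyl group was thought to be a much weaker donor that would neither help nor hinder much along the path. The forecaster expected the 4-acetylphenyl member to have the lower barrier, and it also guessed the width of the gap between the two.

Now the energies: the level is ωB97M-V/def2-TZVP//B3LYP-D3(BJ)/def2-SVP in the gas phase and the energies are given in electronic energy, unless something else is named; a barrier is counted from the reactant at its lowest located minimum. The blind forecast that the 4-acetylphenyl member would have the lower barrier does not hold: the barrier in electronic energy above the reactant at its lowest located minimum at ωB97M-V/def2-TZVP//B3LYP-D3(BJ)/def2-SVP in the gas phase for the 4-acetylphenyl member, 32.6 kcal/mol, is higher than that for the ethoxy member, 20.1 kcal/mol. On the size of the gap, the blind forecast of 3.0 kcal/mol for the gap by which the 4-acetylphenyl member would lie below the other, both barriers taken in electronic energy above the reactant at its lowest located minimum at ωB97M-V/def2-TZVP//B3LYP-D3(BJ)/def2-SVP in the gas phase, came out 15.5 kcal/mol too large. Swap the 4-acetylphenyl group for ethoxy, and the barrier in electronic energy above the reactant at its lowest located minimum at ωB97M-V/def2-TZVP//B3LYP-D3(BJ)/def2-SVP in the gas phase of the ethoxy member lies 12.5 kcal/mol below that of the 4-acetylphenyl member. You can read the same pair at the level of the geometries too: the barrier in electronic energy above the reactant at its lowest located minimum at B3LYP-D3(BJ)/def2-SVP in the gas phase for the 4-acetylphenyl member, 35.0 kcal/mol, is higher than that for the ethoxy member, 20.8 kcal/mol.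

What do the two transition states look like, bond by bond? One convention for you here: by bond order is meant the Wiberg bond order in the IAO basis, at B3LYP-D3(BJ)/def2-SVP. Start at O1, the atom bonded to C10. The bond to ask about there is O1-C2, and the optimised structures have O1-C2 at 2.17 Å and C2-C4 at 2.15 Å at the transition state of the 4-acetylphenyl member, alongside O1-C2 at 2.15 Å and C2-C4 at 2.04 Å at the transition state of the ethoxy member. Set side by side, the two members are about the same in the O1-C2 distance and the share of its change in bond order that O1-C2 has made, all at the transition state.

Next take C2-C4, the other bond to C2 that breaks. C2-C4 at the transition state of the ethoxy member, 2.04 Å, is shorter than that bond at the transition state of the 4-acetylphenyl member, 2.15 Å. How far has that bond come? The share of its change in bond order that C2-C4 has made at the transition state of the 4-acetylphenyl member, 66%, is larger than that at the transition state of the ethoxy member, 57%. Now compare the two breaking bonds inside each member. O1-C2 is further along than C2-C4 at the transition state of the 4-acetylphenyl member, and at the transition state of the ethoxy member, C2-C4 is less advanced than O1-C2. Along the path as a whole, the transition state is late in both members.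

Where does each step end, once carbon monoxide has left? The reaction energy in electronic energy between the separate, relaxed molecules of the two sides at ωB97M-V/def2-TZVP//B3LYP-D3(BJ)/def2-SVP in the gas phase for the 4-acetylphenyl member, 20.1 kcal/mol, is higher than that for the ethoxy member, 6.7 kcal/mol.

Does the barrier go along with the C2-C4 distance at the transition state?

In this pair the lower barrier in electronic energy above the reactant at its lowest located minimum at ωB97M-V/def2-TZVP//B3LYP-D3(BJ)/def2-SVP in the gas phase goes with the shorter C2-C4 distance at the transition state.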